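`FC(F)(F)C(F)(F)[CH:9]=[CH2:2].CC(C)[C:1](=[O:10])[O:8][OH:3]>>FC(F)(F)C(F)(F)[C@@H:9]1[CH2:2][O:3]1.CC(C)[C:1]([OH:10])=[O:8]`

`c1cc([CH:9]=[CH2:2])cs1.CC(C)[C:1](=[O:10])[O:8][OH:3]>>c1cc([C@H:9]2[CH2:2][O:3]2)cs1.CC(C)[C:1]([OH:10])=[O:8]`

The pair shown is made of two reactions of a single class: from left to right as drawn, an epoxidation of an alkene by a peracid (the Prilezhaev reaction) each time.

The peracid on the left-hand side and the carboxylic acid on the right-hand side are the same in the pentafluoroethyl member and the 3-thienyl member. In the peracid, the carbonyl carbon C1 carries the doubly bonded O10 and the singly bonded O8; O8 is joined to O3, and O3 bears H3. The second molecule on the left-hand side of each member is an alkene, in which a terminal methylene carbon, C2, is doubly bonded to C9. On the right-hand side of each member, that alkene has become an epoxide, with its ring closed by C2, C9 and O3, and the peracid has become the carboxylic acid, with the former H3 now on O10. Three new bonds stand on the right-hand side: C2-O3, C9-O3 and H3-O10. Two bonds of the left-hand side are gone: O3-H3 and O3-O8. C2-C9 drops to a single bond, C1-O10 drops to a single bond, and O8-C1 rises to a double bond. The one changed group is the substituent on C9. In the pentafluoroethyl member, it is joined to C9 through its difluorinated carbon; in the 3-thienyl member, through a ring carbon of the thiophene ring. On both sides of each reaction, this group sits directly on C9, an atom whose bonds change, and next to C2 on the left-hand side and next to both C2 and O3 on the right-hand side.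

Both reaction energies are defined alike: the difference between the separate, relaxed molecules of the two sides, with the left-hand side subtracted; the same structures, those optimised at B3LYP-D3(BJ)/def2-SVP, are used at both levels; the reaction energies compared are electronic ones, for the gas phase; which member has the lower, that is the more negative, reaction energy is said only for differences above 1.0 kcal/mol.

At B3LYP/def2-SVP, -46.2 kcal/mol is computed as the reaction energy of the pentafluoroethyl member, -44.9 kcal/mol as that of the 3-thienyl member: a difference of 1.3 kcal/mol, and the pentafluoroethyl member lies lower.

Taken at B3LYP-D3(BJ)/def2-SVP, the reaction energy is -46.1 kcal/mol in the pentafluoroethyl member's case and -44.7 kcal/mol in the 3-thienyl member's; the pentafluoroethyl member's reaction energy is the lower of the two, by 1.4 kcal/mol.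

Subtracting the pentafluoroethyl member's reaction energy from the 3-thienyl member's gives the energy of a formal exchange: the 3-thienyl member's reaction forwards, the pentafluoroethyl member's backwards.

The step from B3LYP/def2-SVP to B3LYP-D3(BJ)/def2-SVP changes the reaction energy of the pentafluoroethyl member by +0.1 kcal/mol and that of the 3-thienyl member by +0.2 kcal/mol; the difference was +1.3 kcal/mol and becomes +1.4 kcal/mol: a change of 0.1 kcal/mol.

For this class the count runs over 570 pairs, which draw on 412 reactions: a reaction energy shifts by 0.1 kcal/mol in the median, a difference by 0.1 kcal/mol (sizes only); eight in ten differences change by 0.2 kcal/mol at most; of 315 pairs with a lower member at B3LYP/def2-SVP, that member is still the lower at B3LYP-D3(BJ)/def2-SVP in 309, the other one in none, and the call is too close in 6; this pair is part of that count.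

In the case of one more pair from this class, the difference at B3LYP-D3(BJ)/def2-SVP can be put equal to the one at B3LYP/def2-SVP, a rule that is off by 0.2 kcal/mol or less eight times out of ten; of the 315 ranked pairs the ranking survives in 309; in this class one reaction energy alone shifts no more than a difference changes: 0.1 kcal/mol against 0.1 kcal/mol in the median; agreement between the two settings is counted; the accuracy of either level is a separate matter.

The rule, applied to this pair, misses by 0.1 kcal/mol, within the 0.2 kcal/mol allowed; and the pentafluoroethyl member keeps the lower reaction energy from B3LYP/def2-SVP to B3LYP-D3(BJ)/def2-SVP.

How often such an estimate holds was counted on some computed cases of the class; for further cases it may hold less often.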